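One bond has to be made and one broken in `COC(=O)[CH-:1][S@@+:8](C)[CH2:9][CH:5]=[CH2:2]>>COC(=O)[C@@H:1]([CH2:2][CH:5]=[CH2:9])[S:8]C`: C2-C1 forms and C9-S8 breaks. As drawn, from left to right, this step is a [2,3]-sigmatropic rearrangement of an allylic sulfonium or ammonium ylide. The reactant carries two formal charges on neighbouring atoms. C1 holds the negative charge and bears one hydrogen and a methyl ester group, attached through the ester's carbonyl carbon. S8 holds the positive charge and bears three carbon substituents: C1, a methyl group and the methylene carbon C9. S8 is drawn with a defined configuration, and it is the one stereocentre drawn in the reactant. From S8 the chain continues through C9 to C5, which bears one hydrogen, and ends at C2, a terminal methylene carbon double-bonded to C5. The atoms C1, S8, C9, C5 and C2 form an open chain of five atoms, and the two atoms that become bonded, C1 and C2, stand at its two ends. The bond C2-C5 drops to a single bond, and C5-C9 rises to a double bond. These two bonds keep their atoms; they change in order alone. The methyl group on S8, the ester group on C1 and the hydrogen on C1 take part in none of the bond changes as drawn. The product is neutral at every atom, with both formal charges gone. Its new bond C2-C1 gives C1 four different substituents, namely hydrogen, the ester group, S8 and C2, and C1 is drawn with a defined configuration. S8 now bears two carbon substituents, C1 and the methyl group, and the terminal double bond lies between C5 and C9, with C9 as the methylene end. In this class one molecule passes through the saddle point; level, geometries and harmonic frequencies: B3LYP-D3(BJ)/def2-SVP, gas phase; both barriers count from the reactant at its lowest located minimum. Added here is the change in zero-point energy, the energy that a molecule's vibrations keep even at absolute zero. In electronic energy 10.1 kcal/mol, with zero-point energy 9.0 kcal/mol: this reaction's correction comes to -1.1 kcal/mol. In the 31 reactions counted for this class the median correction is -0.8 kcal/mol, four in five from -1.2 kcal/mol to -0.5 kcal/mol. What to try on a further reaction of the class: take off 0.8 kcal/mol, allow a margin of 0.4 kcal/mol; at least four cases in five stayed inside that. 10.1 kcal/mol less 0.8 kcal/mol leaves 9.3 kcal/mol; computed: 9.0 kcal/mol; the gap, 0.3 kcal/mol, lies inside the margin.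

How often such an estimate holds was counted on some computed cases of the class; for further cases it may hold less often.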